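`COC(=O)[C@:8]12[C@@H](C=O)[C@H](C)[C@H:3]([CH:4]=[CH:6]1)[O:9][C:2]2=O`

The ester group sits directly on C8, the ring carbon next to C8 carries an aldehyde group, C3 bears one hydrogen, and the ring carbon next to C3 carries a methyl group, in the step `COC(=O)[C@:8]12[C@@H](C=O)[C@H](C)[C@H:3]([CH:4]=[CH:6]1)[O:9][C:2]2=O>>COC(=O)[C:8]1=[CH:6][CH:4]=[CH:3][C@@H](C)[C@@H]1C=O.O=[C:2]=[O:9]`. The step drawn here, read from left to right, is a retro-Diels-Alder loss of carbon dioxide from the bicyclic adduct of a 2-pyrone and an alkene. I read the reactant `COC(=O)[C@:8]12[C@@H](C=O)[C@H](C)[C@H:3]([CH:4]=[CH:6]1)[O:9][C:2]2=O` as a six-membered carbon ring made up of C8, C6, C4, C3 and the two carbons with the aldehyde and methyl groups, spanned by a two-atom bridge. C8 and C3 are the bridgeheads, and C8 has no hydrogen on it. The bridge runs from C3 through O9 to C2 and on to C8, and C2 is a carbonyl carbon, so the bridge is a cyclic ester. The ring's one carbon-carbon double bond joins C4 and C6, with C4 attached to C3 and C6 attached to C8. Two bonds break: C8-C2 breaks and C3-O9 breaks. O9-C2 rises to a double bond, and C2 and O9 end up in carbon dioxide, `O=C=O`. What is new in the other product, `COC(=O)[C:8]1=[CH:6][CH:4]=[CH:3][C@@H](C)[C@@H]1C=O`, is its diene: C8-C6 rises to a double bond, C4-C3 rises to a double bond, and C6-C4 drops to a single bond. C8 now bears the ester group on a double-bonded ring carbon, and C3 now bears one hydrogen and no oxygen. Both barriers start from the reactant at its lowest located minimum; B3LYP-D3(BJ)/def2-SVP, gas phase, is the level of geometries, harmonic frequencies and energies alike; in this class one molecule passes through the saddle point. At absolute zero the vibrations still hold energy, the zero-point energy; its change up to the saddle point corrects the electronic barrier. This step's barrier: 29.3 kcal/mol in electronic energy, 26.8 kcal/mol with zero-point energy; the correction is -2.5 kcal/mol. Four in five corrections among 413 counted steps of this class fall between -2.7 kcal/mol and -2.4 kcal/mol; the median is -2.6 kcal/mol; the step told here lies inside that range. With only the electronic barrier of a further step in hand: take off 2.6 kcal/mol, keep 0.2 kcal/mol as margin; at least four of five counted steps lay inside. Checked on this step itself: 26.7 kcal/mol from the rule, 26.8 kcal/mol from the calculation, a distance of 0.1 kcal/mol, inside the margin. On the same geometries the more reliable ωB97M-V/def2-TZVP gives this step an electronic barrier of 36.5 kcal/mol.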